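`O=[C:3]([N:8]=[N+:6]=[N-:4])[CH2:5]CC(F)F>>[N:4]#[N:6].O=[C:3]=[N:8][CH2:5]CC(F)F`

`O=[C:3]([N:8]=[N+:6]=[N-:4])[CH2:5]COc1ccccc1>>[N:4]#[N:6].O=[C:3]=[N:8][CH2:5]COc1ccccc1`

As drawn, from left to right, either reaction is a Curtius rearrangement.

Both reactions share one reacting core, an acyl azide in which the carbonyl carbon C3 carries the oxygen, the azide nitrogen N8 and the methylene carbon C5. The azide chain runs from N8 through N6 to N4, with a formal positive charge on N6 and a formal negative charge on N4. In each reaction the bond C5-N8 forms, and C5-C3 and N8-N6 break. C5 passes from C3 to N8 and takes the rest of the chain with it. C3-N8 rises to a double bond, and N4-N6 to a triple bond.

C5 is bonded to a second methylene in each molecule, and what this methylene bears is the one change between the two. In the difluoromethyl member it bears the difluoromethyl group, a carbon with two fluorines and one hydrogen. In the phenoxy member it bears the phenoxy group, an oxygen joined to a benzene ring. The changed group thus stands on no reacting atom and next to none: one methylene lies between it and C5. Each reaction gives dinitrogen, made of N4 and N6, and an isocyanate in which C3 is double-bonded to the oxygen and to N8, with N8 bonded to C5 and the changed group still at the end of the chain.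

For either member a barrier is the height above the reactant at its lowest located minimum; both kinds of energy are asked on one set of geometries, optimised at B3LYP-D3(BJ)/def2-SVP, with the harmonic frequencies from there; the level and the medium stay the same throughout: B3LYP-D3(BJ)/def2-SVP, in the gas phase; gaps of 1.0 kcal/mol or less are left uncalled; a zero-point-corrected energy holds the electronic energy and the zero-point energy of the harmonic vibrations.

The barriers in electronic energy are 37.3 kcal/mol for the difluoromethyl member and 35.6 kcal/mol for the phenoxy member; the phenoxy member's is the lower by 1.7 kcal/mol.

In the zero-point-corrected energy the calculation gives 34.4 kcal/mol for the difluoromethyl member and 32.8 kcal/mol for the phenoxy member, a gap of 1.6 kcal/mol with the phenoxy member as the lower.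

From electronic energy to the zero-point-corrected energy the difluoromethyl member's barrier moves by -2.9 kcal/mol and the phenoxy member's by -2.8 kcal/mol; the phenoxy member's barrier less the difluoromethyl member's makes a gap of -1.7 kcal/mol before the change and of -1.6 kcal/mol after, a move of 0.1 kcal/mol.

Across 297 counted pairs of 203 reactions in this class, a barrier's move has a median size of 3.0 kcal/mol, a gap's move one of 0.1 kcal/mol, and eight of ten gaps move by no more than 0.2 kcal/mol; counted over the 146 pairs whose gap is called in electronic energy: the same order in the zero-point-corrected energy in 141, the other order in none, too close to call in 5; this pair is among those counted.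

Should a further pair of this class come up, carry the gap over from electronic energy to the zero-point-corrected energy unchanged and allow 0.2 kcal/mol, which covers eight cases of ten; against a gap's 0.1 kcal/mol, a barrier's own median move is 3.0 kcal/mol: twice as much or more; none of these numbers says how accurate the harmonic treatment is.

Worked on this pair: a move of 0.1 kcal/mol, within the 0.2 kcal/mol that eight of ten keep; the order of the two holds, with the phenoxy member the lower in electronic energy as in the zero-point-corrected energy.

How often such an estimate holds was counted on some computed cases of the class; for further cases it may hold less often.

Outside that comparison, on the same geometries, the more reliable ωB97M-V/def2-TZVP gives electronic barriers of 28.4 kcal/mol for the difluoromethyl member and 27.1 kcal/mol for the phenoxy member.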